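Let us start with what is on the board: `C[N-:7][N+:2]#[C:8]C(F)(F)F.CC(=O)OC[C:9]#[C:6]C>>CC(=O)OC[c:9]1[n:7](C)[n:2][c:8](C(F)(F)F)[c:6]1C`. In the left partner, N7 carries a methyl group and a negative formal charge, and N2 beside it carries the positive charge. C8 is triple-bonded to N2 and carries the trifluoromethyl group. In the alkyne, C6 carries a methyl group, and C9 carries a methylene that bears the acetate.

The step drawn here, read from left to right, is a 1,3-dipolar cycloaddition of a nitrile imine to an alkyne.

Two bonds form, C8-C6 and N7-C9, and they close a ring of five atoms: C9, N7, N2, C8 and C6.

From the structures alone one would expect this internal alkyne to be a poorer partner than a terminal or conjugated one. The forecaster reasoned that the nitrile imine is a reactive partner all the same. The trifluoromethyl group on C8 should lower the barrier a little, and the substituents at C6 and C9 should raise it a little. The forecaster reasoned that the step trades a pi bond of the alkyne and the pi system of the nitrile imine for two sigma bonds and an aromatic ring. The forecaster expected a downhill step, and it thought the ring substituents would change this little.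

So how high is the saddle point? First we fix our terms. Barriers are counted from the separated molecules; unless something else is named they are given in electronic energy, in the gas phase, at ωB97M-V/def2-TZVP//B3LYP-D3(BJ)/def2-SVP. The calculation gives a barrier of 8.3 kcal/mol in electronic energy above the separated molecules at ωB97M-V/def2-TZVP//B3LYP-D3(BJ)/def2-SVP in the gas phase. On that height, the blind forecast of 13.0 kcal/mol for the barrier in electronic energy above the separated molecules at ωB97M-V/def2-TZVP//B3LYP-D3(BJ)/def2-SVP in the gas phase came out 4.7 kcal/mol too high.

The separated molecules are one starting point. The minimum at the reactant end of the path is another, where the two partners sit as a complex. From there we count a barrier of 13.8 kcal/mol in electronic energy above the complex of the two partners at ωB97M-V/def2-TZVP//B3LYP-D3(BJ)/def2-SVP in the gas phase.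

How far apart do the two zeros lie on the level that produced the geometries? Counted from the complex of the two partners the barrier in electronic energy at B3LYP-D3(BJ)/def2-SVP in the gas phase is 9.2 kcal/mol higher than counted from the separated molecules. The depth of the complex is no sharp number here: in a double-zeta basis close partners borrow each other's basis functions, and that lowers both the complex and the transition state by a few kcal/mol against the separated molecules.

Now we keep the geometries and change only the level. On the geometries optimised at B3LYP-D3(BJ)/def2-SVP, the saddle point's and those of the minima on both sides, the barrier in electronic energy above the separated molecules in the gas phase comes to 2.0 kcal/mol at B3LYP-D3(BJ)/def2-SVP, 5.2 kcal/mol at M06-2X/6-31G(d), 2.4 kcal/mol at PBE0-D3(BJ)/def2-SVP, 6.8 kcal/mol at PBE0-D3(BJ)/def2-TZVP and 8.3 kcal/mol at ωB97M-V/def2-TZVP. Let us take the comparisons one at a time, with the geometry's own level as the reference. Set against B3LYP-D3(BJ)/def2-SVP, M06-2X/6-31G(d)//B3LYP-D3(BJ)/def2-SVP raises the barrier, counted from the separated molecules, by 3.2 kcal/mol, both in electronic energy in the gas phase. Two further comparisons use that same reference. Set against B3LYP-D3(BJ)/def2-SVP, PBE0-D3(BJ)/def2-SVP//B3LYP-D3(BJ)/def2-SVP moves the barrier, counted from the separated molecules, by 0.4 kcal/mol, which counts as about the same, both in electronic energy in the gas phase, and set against B3LYP-D3(BJ)/def2-SVP, PBE0-D3(BJ)/def2-TZVP//B3LYP-D3(BJ)/def2-SVP raises the barrier, counted from the separated molecules, by 4.8 kcal/mol, both in electronic energy in the gas phase.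

Where does the step lead, once the ring has closed? The path ends with a reaction energy in electronic energy between the minima at the two ends of the path at ωB97M-V/def2-TZVP//B3LYP-D3(BJ)/def2-SVP in the gas phase that comes to -113.2 kcal/mol. We also have a reaction energy in electronic energy between the minima at the two ends of the path at B3LYP-D3(BJ)/def2-SVP in the gas phase that comes to -108.8 kcal/mol. The separate molecules give a reaction energy in electronic energy between the separate, relaxed molecules of the two sides at ωB97M-V/def2-TZVP//B3LYP-D3(BJ)/def2-SVP in the gas phase that comes to -118.6 kcal/mol. The blind forecast of -79.0 kcal/mol for the reaction energy in electronic energy between the separate, relaxed molecules of the two sides at ωB97M-V/def2-TZVP//B3LYP-D3(BJ)/def2-SVP in the gas phase came out 39.6 kcal/mol too high.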